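In the reaction `C[B:5](C)[CH2:6][C:4](c1cccc(Cl)c1)=[O:1]>>C[B:5](C)[O:1][C:4](c1cccc(Cl)c1)=[CH2:6]`, a boron atom, B5, bearing two methyl groups sits on the methylene carbon C6, and C6 is bonded to the carbonyl carbon C4. C4 carries the carbonyl oxygen O1 and an aromatic ring with a chlorine atom meta to the point of attachment. The step drawn here, read from left to right, is a 1,3-shift of boron from carbon to oxygen in an alpha-boryl ketone.

The reactant is a neutral aryl ketone with a three-coordinate boron atom on its alpha carbon. B5 is bonded to three carbons, namely the two methyl carbons and C6, and it has no bond to oxygen. C6 bears two hydrogens in addition to B5 and C4. O1 is bonded to C4 alone, through a double bond, and carries no formal charge. The reacting atoms are B5, C6, C4 and O1, and they form a chain in which B5 and O1 are the two ends. The two methyl groups stay on B5 throughout the step. The aromatic ring stays on C4, and the chlorine atom stays on its ring carbon. The B5-O1 bond forms, and the B5-C6 bond breaks. C6-C4 rises to a double bond, and C4-O1 drops to a single bond. The product is a neutral boron enolate. Its new bonds are B5-O1 and the double bond C6-C4. B5 now bears O1 and the two methyl groups, C6 is a terminal methylene, and C4 bears O1, the aromatic ring and C6.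

Barriers from the reactant at its lowest located minimum, in electronic energy, in the gas phase, on geometries optimised at B3LYP-D3(BJ)/def2-SVP. The barrier of this step: 8.7 kcal/mol at B3LYP/def2-SVP; 9.7 kcal/mol at B3LYP-D3(BJ)/def2-SVP; the move, +1.0 kcal/mol. The class's own record, 59 steps computed alike: a median move of +0.9 kcal/mol, eight of ten from 0.0 kcal/mol to +1.6 kcal/mol: this step lies inside that span. A next step of this class computed alike: its barrier at B3LYP/def2-SVP plus the class's median, give or take 0.9 kcal/mol, is what to expect at B3LYP-D3(BJ)/def2-SVP: it held in eight of ten or more of these steps. For this step the sum is 9.6 kcal/mol and the barrier at B3LYP-D3(BJ)/def2-SVP 9.7 kcal/mol: 0.1 kcal/mol apart, within the allowance; taken as it is, the barrier at B3LYP/def2-SVP misses that at B3LYP-D3(BJ)/def2-SVP by 1.0 kcal/mol; this step is itself among the 59 steps counted.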